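I take the reaction as drawn: `O=C(Nc1ccc([S@OH2](F)(F)(F)(F)F)cc1)c1ccc([S@@+]([O-])c2ccc(OC[CH:7]=[CH2:2])[c:6]c2)cc1>>O=C(Nc1ccc([S@OH2](F)(F)(F)(F)F)cc1)c1ccc([S@@+]([O-])c2ccc3[c:6](c2)[C@H:7]([CH2:2])CO3)cc1`. I begin at C6. It is a ring carbon with an open valence, and it stands directly beside the ring carbon that carries the ether oxygen. That oxygen is bonded to a methylene group, and the methylene group carries C7. C7 is double-bonded to the terminal C2. On the other side of C6 comes a ring carbon with a hydrogen, and then the carbon that bears the sulfur with its oxygen. That sulfur sits meta to C6. Across the sulfur lies the other aryl ring, with its amide group. I leave that part alone for now.

The change drawn is an attack of an aryl radical on an allyl group that closes a five-membered ring.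

Now I list the changes. C7-C6 forms. C2-C7 drops to a single bond. Nothing breaks as drawn. In the product, C7 belongs to the new ring, and C2 is a methylene end outside it, with the open valence. So I have three questions. How long is the forming bond at the transition state? How much has the double bond stretched there? How high does the barrier lie?

I take the geometry now. I find C7-C6 measuring 2.31 Å at the transition state, and beside it C2-C7 at 1.34 Å at the transition state. Next to these I set C2-C7 at 1.32 Å in the path's first minimum. The other side of the step has a C7-C6 length of 1.52 Å at the product end, along with C2-C7 at 1.48 Å at the end of the path.

On to the energies. The zero is the starting minimum, with gas-phase electronic energy. Behind both geometries and energies stands a neural network potential named OrbMol v2. How high is the climb? The calculation yields a barrier that comes to 2.5 kcal/mol. And where does the step finish? As computed, it has a -33.9 kcal/mol reaction energy from one end of the path to the other. The path was traced from a single starting conformer. The potential was trained to match ωB97M-V with def2-TZVPD.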